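`C1(=O)NS(=O)(N(C1)c1c(OC[CH:2]=[CH2:4])[c:1]c(-c2[nH]ccc2)cc1)=O`

Bonds C4-C1 and C4-C2 are the ones to question in `C1(=O)NS(=O)(N(C1)c1c(OC[CH:2]=[CH2:4])[c:1]c(-c2[nH]ccc2)cc1)=O>>c1cc(-c2[c:1]3c(c(cc2)N2CC(NS2(=O)=O)=O)OC[CH:2][CH2:4]3)[nH]c1`. As drawn, C4-C1 forms and C4-C2 turns into a single bond, and no bond is drawn breaking. In kind, the step is a closure of a six-membered ring by an aryl radical at an allyl group. What sits around the reacting atoms? C1 is the open position of the benzene ring, flanked by the carbon that bears the pyrrole ring and the carbon that bears the oxygen. That oxygen carries a methylene group joined to C2, and C4 is the terminal methylene carbon of the alkene. The benzene ring also carries, through nitrogen, a five-membered ring holding sulfur. In the product the unpaired electron is drawn on C2.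

Three things have to be known. How long is the double bond in the reactant? How far apart are C4 and C1 at the saddle point, and what has become of C4-C2 there? How large is the barrier, and how do the two sides compare in energy?

The reactant has C4-C2 at 1.32 Å in the path's first minimum. The transition state has C4-C1 of length 2.28 Å in the transition structure and a C4-C2 distance of 1.35 Å in the transition state. And in the product? The optimised structure has C4-C1 at 1.51 Å in the path's last minimum and a C4-C2 distance of 1.49 Å at the end of the path.

Lengths describe geometry alone, and the energies remain to be asked about. The origin of the geometries and energies is a neural network potential, OrbMol v2. For what comes next, the measure is gas-phase electronic energy, from the minimum on the reactant side. The closure has a barrier that comes to 6.1 kcal/mol. The step comes out with a -36.5 kcal/mol reaction energy from the first minimum to the last. The path was followed from a single initial conformer. The potential imitates ωB97M-V with def2-TZVPD.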